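Nothing about this rearrangement is taken on trust here; each claim has to be read off a structure or answered by a number. Start with what is drawn. The reactant `C1=[N:9][C@H:4]2C[C@H:1]2O1` is bicyclic: a three-membered carbon ring shares the C1-C4 bond with a five-membered ring that holds an oxygen and the nitrogen N9. C4 carries H4 and is bonded to N9, which in turn is doubly bonded to a carbon that also bears the ring oxygen. C1 carries that same oxygen and a hydrogen of its own. A methylene group bridges C1 and C4 and completes the small ring.

The product `C1=[N+:9]=[C-:4]C[CH2:1]O1` is a single six-membered ring. C1 has become a methylene group next to oxygen, C4 has no hydrogen and is drawn with a negative formal charge, and N9 is drawn with a positive one and with double bonds on both sides. So three things must happen. C1-C4 breaks, which opens the shared edge of the two rings. C4-H4 breaks. C1-H4 forms. The hydrogen moves between two neighbouring carbons, so the reacting atoms C1, H4 and C4 make a ring of three atoms.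

What has to be known? Where do the atoms stand near the start of the bond changes, and what does that cost? How high is the top, and where on the path does it lie? Does the path run through in one go? And what remains of the old bonds at the far end?

Two conventions come in ahead of any number. On energies, the level is B3LYP-D3(BJ)/def2-SVP in the gas phase and the energies are given in electronic energy, unless something else is named; a barrier is counted from the minimum at the reactant end of the path. On bonding, by bond order is meant the Wiberg bond order in the IAO basis, by charge the IAO charge.

Look at the shared edge of the rings and at the position of H4 near the reactant end. The calculation gives that 5% into the stretch of the path in which the bonds change, the electronic energy at B3LYP-D3(BJ)/def2-SVP in the gas phase stands at 14.1 kcal/mol above the minimum at the reactant end of the path; C1-H4 is 2.40 Å long (bond order 0.00), C4-H4 is 1.10 Å long (0.94), C1-C4 is 1.80 Å long (0.77).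

Next, the shape of the route and the place of its top. According to the calculation, the path runs in one stage, and the transition state lies at 60% of the stretch of the path in which the bonds change. As to its character, judged by how far the bond changes have come, the transition state is central.

How high is that top? The calculation gives a 67.3 kcal/mol barrier in electronic energy above the minimum at the reactant end of the path at B3LYP-D3(BJ)/def2-SVP in the gas phase. A sceptic asks for a second opinion on the same geometries, and the calculation supplies a 67.5 kcal/mol barrier in electronic energy above the minimum at the reactant end of the path at ωB97M-V/def2-TZVP//B3LYP-D3(BJ)/def2-SVP in the gas phase.

What remains is the product end: how H4 is held, how wide the gap between C1 and C4 has become, and what energy the molecule has there. The calculation finds that 97% into the stretch of the path in which the bonds change, the electronic energy at B3LYP-D3(BJ)/def2-SVP in the gas phase stands at 51.9 kcal/mol above the minimum at the reactant end of the path; C1-H4 is 1.11 Å long (bond order 0.89), C4-H4 is 2.05 Å long (0.04), C1-C4 is 2.12 Å long (0.11).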